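`[H]/N=[CH:8]\[CH:1]=[C:9](\N)[O:4]C`

An amino group and a methoxy group sit on C9, one of the reacting atoms; the neighbouring C1 carries one hydrogen, and C8, bonded to C1, carries a hydrogen and a double bond to an imine nitrogen that bears its own hydrogen; the step as drawn is `[H]/N=[CH:8]\[CH:1]=[C:9](\N)[O:4]C>>[H]/N=[CH:8]\[O:4]C.N[C:9]#[CH:1]`. In this step, as in every member of its class, a carbon-oxygen bond forms, a carbon-carbon bond breaks, a carbon-oxygen bond breaks and a carbon-carbon double bond becomes a triple bond; the members are steps that start from one molecule, all from a public data set and recomputed here. The class takes in which changing bonds share an atom and leaves out all else in a structure; in size the members go up to 10 non-hydrogen atoms. The reactant `[H]/N=[CH:8]\[CH:1]=[C:9](\N)[O:4]C` is an open chain of three carbons, C8, C1 and C9, with a single bond between C8 and C1 and a double bond between C1 and C9. O4 is the oxygen of the methoxy group, joined by single bonds to C9 and to a methyl carbon. In terms of the labels, C8-O4 forms, C1-C8 breaks, C9-O4 breaks and C9-C1 rises to a triple bond. At the saddle point O4, C9, C1 and C8 are the members of a ring of four atoms. One molecule gives two: `[H]/N=[CH:8]\[O:4]C`, in which the new C8-O4 bond places the methoxy group on C8 beside its hydrogen and the imine nitrogen, and `[CH:1]#[C:9]N`, in which the new triple bond joins C9, now bearing the amino group alone, to C1, bearing its hydrogen. The two barriers told here count from the minimum at the reactant end of the path; in this class one molecule passes through the saddle point; all at B3LYP-D3(BJ)/def2-SVP, geometries and harmonic frequencies too, as an ideal gas at 298.15 K and 1 atm. From electronic to Gibbs free energy a barrier adds three changes: zero-point energy, thermal enthalpy, and entropy times minus the temperature. This step's barrier is 88.2 kcal/mol in electronic energy and 85.2 kcal/mol in free energy: a correction of -3.0 kcal/mol. Counted over 78 of the class's steps, the correction has a median of -3.0 kcal/mol; the middle four fifths reach from -4.5 kcal/mol to -2.0 kcal/mol; the step told here lies inside that range. An estimate for a further step of the class: its electronic barrier with 3.0 kcal/mol taken off, give or take 1.5 kcal/mol; at least four counted steps in five bear that out. Here: 88.2 kcal/mol less 3.0 kcal/mol leaves 85.2 kcal/mol, against 85.2 kcal/mol computed: 0.0 kcal/mol apart, inside the margin.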